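`N#CC[C@@H:7]1[CH2:3][CH:2]=[N:6]1`

A: The reactant is a four-membered ring with one nitrogen. C7 carries a methylene group bearing the cyano group, and C7 is bonded to N6 and to C3. C3 is a ring methylene. N6 is double-bonded to C2, which carries one hydrogen.

B: Write the step out, then.

A: As drawn, it is `N#CC[C@@H:7]1[CH2:3][CH:2]=[N:6]1>>N#CC/[CH:7]=[N:6]/[CH:2]=[CH2:3]`.

B: Which bonds change?

A: C3-C7 breaks. C3-C2 rises to a double bond, N6-C7 rises to a double bond, and C2-N6 drops to a single bond. The ring is gone from the product, an open chain that still has the cyano group on its methylene.

A: As drawn, from left to right, this step is a four-electron ring opening of a 1-azetine.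

B: Now the word "barrier". One saddle point can be quoted in several kinds of energy. How high is it, and does the figure stay put from one kind to the next?

A: We need a convention for a starting number: unless something else is named, an energy here is an electronic energy at ωB97M-V/def2-TZVP on geometries from B3LYP-D3(BJ)/def2-SVP in the gas phase, and a barrier is counted from the reactant at its lowest located minimum. On that convention, the step has a 35.7 kcal/mol barrier in electronic energy above the reactant at its lowest located minimum at ωB97M-V/def2-TZVP//B3LYP-D3(BJ)/def2-SVP in the gas phase.

B: Take the kinds in turn, beginning with zero-point energy. What is that term?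

A: Zero-point energy is the vibrational energy that a molecule keeps even in its lowest vibrational state.

B: And where does it place this step?

A: The calculation arrives at a 33.8 kcal/mol barrier in electronic energy with zero-point energy above the reactant at its lowest located minimum at ωB97M-V/def2-TZVP//B3LYP-D3(BJ)/def2-SVP in the gas phase.

B: Enthalpy next?

A: For that kind, the step shows a 33.8 kcal/mol barrier in enthalpy above the reactant at its lowest located minimum at ωB97M-V/def2-TZVP//B3LYP-D3(BJ)/def2-SVP in the gas phase.

B: Then free energy, with every mode treated as harmonic.

A: Here the step has a 33.4 kcal/mol barrier in free energy (harmonic, 1 atm) above the reactant at its lowest located minimum at ωB97M-V/def2-TZVP//B3LYP-D3(BJ)/def2-SVP in the gas phase.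

B: And when the low modes get their own treatment?

A: Their treatment brings a 33.6 kcal/mol barrier in free energy (low modes after Grimme, 1 atm) above the reactant at its lowest located minimum at ωB97M-V/def2-TZVP//B3LYP-D3(BJ)/def2-SVP in the gas phase.

B: One setting remains, the standard state. What happens when it changes?

A: The harmonic treatment gives a 33.4 kcal/mol barrier in free energy (harmonic, 1 M) above the reactant at its lowest located minimum at ωB97M-V/def2-TZVP//B3LYP-D3(BJ)/def2-SVP in the gas phase. The other treatment gives a 33.6 kcal/mol barrier in free energy (low modes after Grimme, 1 M) above the reactant at its lowest located minimum at ωB97M-V/def2-TZVP//B3LYP-D3(BJ)/def2-SVP in the gas phase.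

B: Where does the step lead?

A: The step has a reaction energy in electronic energy between the minima at the two ends of the path at B3LYP-D3(BJ)/def2-SVP in the gas phase that comes to -6.5 kcal/mol. It also has a reaction energy in electronic energy between the minima at the two ends of the path at ωB97M-V/def2-TZVP//B3LYP-D3(BJ)/def2-SVP in the gas phase that comes to -2.3 kcal/mol.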